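Here is the structure you will read: `COc1cccc2c(c(C)cc(c12)OC)-c1c(c2[C@@H:2](C)[N:6]([C:4](=[O:3])[CH3:1])[C@H:5](C)Cc2cc1)O`. Begin at the methoxy group on the far ring of the naphthalene, step into the neighbouring ring with its methyl group and its second methoxy group, and cross the single bond to a benzene ring that bears a hydroxyl group. Fused to that benzene ring sits a saturated ring holding N6, and this ring is where you stop. C2 is bonded to the benzene ring and carries a methyl group; C5 carries a methyl group too and is bonded to a ring methylene group. Both flank N6, and N6 in turn holds an acetyl group, with C4 bearing O3 and the methyl carbon C1. What happens here is a turn around the carbon-nitrogen bond in a tertiary amide. The drawing gives you one picture for both ends, and it leaves questions open. Which neighbour of N6 faces O3, and does it stay there? Does N6 keep its shape on the way up? What becomes of the bonds around C4? The origin of both energies and geometries is OrbMol v2 (a neural network potential). Take the neighbours first. C2 and C5 trade places: C2 is on the side of O3 at the outset, C5 at the finish. At the top both groups on N6 lean toward O3, one on each face of the carbonyl plane. Want the path in angles? The torsion angle O3-C4-N6-C2 moves from about -5° through 62° at the top to about 170°. At the top the dihedral angle O3-C4-N6-C5 comes to -67°; it is about -150° at the outset and about 20° at the finish. OrbMol v2 was trained to match ωB97M-V in def2-TZVPD. What happens to the axis itself? C4-N6 is 1.38 Å at the outset, 1.45 Å at the top and 1.37 Å at the finish. And at N6? The sum of the three bond angles at N6 is 350° at the outset, about 335° at the top and 354° at the finish. The acetyl group answers as well. C4-O3 reads 1.20 Å at the top, against 1.22 Å at the outset and 1.22 Å at the finish. C4-C1 is 1.52 Å at the outset, 1.50 Å at the top and 1.51 Å at the finish. What does the climb cost you? Gas-phase electronic energy is meant, counted from the starting minimum, where nothing else is named. The turn meets a barrier of 12.9 kcal/mol in electronic energy and a barrier of 12.0 kcal/mol in free energy (298 K, one atmosphere, Grimme's treatment of low modes). The barrier comes from one starting conformer. How do the two ends compare? The end minus the start comes to 0.2 kcal/mol in electronic energy, and the two count as level. In free energy at 298 K the end lies at 0.3 kcal/mol against the start. What lies outside this walk? Just one of the two ways over the top was followed.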